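What sits at the reacting atoms of this amine oxide, and which bonds change when it reacts?

Begin with the groups in the drawing: `CCC/[CH:4]=[CH:5]/[CH2:6][N+:8](C)(C)[O-:3]>>CCC[C@H:4]([CH:5]=[CH2:6])[O:3][N:8](C)C`. As drawn, from left to right, this step is a [2,3]-Meisenheimer rearrangement of an allylic amine oxide.

In the reactant, N8 carries two methyl groups and O3, with a positive formal charge on N8 and a negative one on O3. N8 is also bonded to C6, a methylene carbon. C6 is joined to C5, and C5 is doubly bonded to C4 in a trans alkene. C4 bears one hydrogen and a propyl chain. Read from the oxygen, the reacting atoms run O3, N8, C6, C5, C4, and the two ends of that chain are the atoms that become bonded.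

C4-O3 forms, and C6-N8 breaks. C5-C6 rises to a double bond, and C4-C5 drops to a single bond. The product is neutral at N8 and O3, with O3 bonded to both N8 and C4. C4 is a stereocentre as drawn: it bears a hydrogen, the propyl chain, O3 and C5, and C5 belongs to a vinyl group that ends in C6.

The zero of every barrier is the reactant at its lowest located minimum; nothing was optimised in a solvent model: the gas-phase geometries are kept, and the energy in such a model is computed on them as they are; barriers are told in electronic energy, at B3LYP-D3(BJ)/def2-SVP. This step has a barrier of 10.8 kcal/mol in the gas phase and one of 15.1 kcal/mol in a conductor-like polarizable continuum model of acetonitrile: a change of +4.3 kcal/mol. With 91 steps of this class counted, the shift of the barrier has +4.3 kcal/mol as its median and +2.1 kcal/mol to +5.6 kcal/mol as the span of eight in ten; this step is one of the counted; it lies within that span. Where a further step of this class comes in, the class's rule gives that step's barrier in the conductor-like model of acetonitrile as the one in the gas phase plus 4.3 kcal/mol, the margin being 2.2 kcal/mol, the span's greatest distance from the median; the margin is on the shift alone, not on how true the continuum model is; the margin of this class is larger than half of its median shift (2.2 kcal/mol against 4.3 kcal/mol): in eight of ten counted steps the barrier shifts the same way, by +2.1 kcal/mol at one end and +5.6 kcal/mol at the other, so the class gives the direction and not the size. Put to this step, the rule gives 10.8 kcal/mol plus 4.3 kcal/mol, or 15.1 kcal/mol: to the tenth the barrier computed in the conductor-like model of acetonitrile; the barrier in the gas phase, left as it is, lies 4.3 kcal/mol from the value computed in the conductor-like model of acetonitrile. This step's gas-phase barrier is better taken from ωB97M-V/def2-TZVP, which on the same geometries gives 19.8 kcal/mol.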